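The drawn structures are all that a reader has at the beginning: `C1CN(C[C@H]1NC(c1ccc(cc1)-[c:9]1[n:5][n:11][c:10](C)[n:6][n:2]1)=O)c1c(cn2c(c(CC)cc(c2=O)C(O)=O)c1C)F.C1C[CH:4]=[CH:8]1>>[C@:10]12([N:6]=[N:2][C@:9]([C@@H:8]3CC[C@H:4]13)(c1ccc(C(N[C@H]3CCN(C3)c3c(c4n(cc3F)c(=O)c(C(O)=O)cc4CC)C)=O)cc1)[N:5]=[N:11]2)C`. On the left stands the substrate, a large molecule whose reacting part is a six-membered ring of four nitrogens and two carbons. Beside it stands the cyclobutene, a four-membered ring with one double bond. The two carbons of the substrate's ring are C9 and C10, and they sit opposite each other: C9 is joined to N5 and N2, and C10 to N11 and N6. C9 bears a benzene ring that carries an amide group, and C10 bears a methyl group. The rest of the substrate, which holds a carboxylic acid group, a fluorine and an ethyl group, bears no label. In the cyclobutene, C4 and C8 are the two ends of the double bond. On the right, C9 is bonded to C8 and C10 to C4, so C9-C8 forms and C10-C4 forms. C8-C4 becomes single. C9-N5, C9-N2, N11-C10 and C10-N6 drop to single bonds, while N5-N11 and N6-N2 rise to double bonds. All four nitrogens remain in the product.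

In kind, the step is a cycloaddition of an alkene to a tetrazine, as far as the bicycle that still holds nitrogen.

The forecaster saw the drawings, the bonds that change, the method and the questions, and no number. The forecaster reasoned that the ring nitrogens should make the tetrazine a strong acceptor and the step intrinsically easy. The forecaster judged the cyclobutene to be only moderately activated. The forecaster thought that the methyl group on C10 would donate a little electron density and lower the electrophilicity of that carbon. The forecaster judged the aryl group on C9 to be mildly withdrawing. The forecaster concluded that the tetrazine would be moderately reactive and not highly activated. The forecaster reasoned that electronic energies counted from the separate molecules would carry no entropy penalty and that dispersion attraction with the large substrate would help slightly. The forecaster inferred a barrier from these points. The forecaster expected a strongly exothermic step and therefore an early transition state with both forming bonds long. The forecaster thought the alkene nearly symmetric and expected any difference to come from the two tetrazine carbons. The forecaster expected C9 to be the more electrophilic carbon and C9-C8 to be a little shorter than C10-C4.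

The neural network potential OrbMol v2 yielded the structures and energies. The potential was trained to match ωB97M-V/def2-TZVPD. Geometries and energies both carry a correction from a small network trained on related steps at the potential's target DFT level. Barriers are counted from the separated molecules, as gas-phase electronic energy. The balance of the step is a -29.2 kcal/mol reaction energy between the separated, relaxed molecules of both sides. This step has a 9.3 kcal/mol barrier. The blind guess of 11.0 kcal/mol for the barrier lies 1.7 kcal/mol over the calculated value. The path was followed from a single starting conformer.

Next come the bonds themselves. GFN2-xTB gave both the charges and the Wiberg bond orders. The cyclobutene unit shows a bond order of 1.52 for C8-C4 in the transition structure. The tetrazine ring shows a bond order of 1.24 for C9-N5 and a bond order of 1.22 for C9-N2, with a bond order of 1.54 for N5-N11 between the neighbouring nitrogens. Across the ring come a bond order of 1.23 for N11-C10 and a bond order of 1.22 for C10-N6, beside a bond order of 1.55 for N6-N2. The new bonds of the product show C9-C8 of length 1.55 Å at the path's end and a C10-C4 distance of 1.54 Å at the path's end. At the saddle point the same atom pairs have a bond order of 0.28 for C9-C8 at the saddle and a bond order of 0.32 for C10-C4. The computed structure has a C9-C8 separation of 2.17 Å at the transition state. The forecast of 2.21 Å for C9-C8 is 0.04 Å longer than the calculated value. The other forming bond shows C10-C4 at 2.11 Å at the saddle. The guess of 2.26 Å for C10-C4 is 0.15 Å longer than the calculated value. The guess that C9-C8 would be the shorter of the two forming bonds did not hold.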